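The bonds that have to be made and broken can be read from the labels in `CC(C)(C)[C:7]1=[CH:9][C@@H:2](C)[C:4](=[O:6])[CH2:8]1>>CC(C)(C)[C:7](/[CH:9]=[CH:2]/C)=[CH2:8].[C-:4]#[O+:6]`. The step drawn here, read from left to right, is a cheletropic loss of carbon monoxide from a cyclic ketone to a diene. The reactant is a five-membered ring that runs C7, C9, C2, C4, C8 and back to C7. C4 is the carbonyl carbon, doubly bonded to O6. Its two ring neighbours are both saturated carbons, and they are not alike. C2 is a stereocentre bearing a methyl group and a hydrogen, while C8 is a methylene carbon bearing two hydrogens. The ring double bond joins C7 and C9. C9 carries one hydrogen and is joined to C2; C7 carries a tert-butyl group and is joined to C8. Two bonds break, C2-C4 and C8-C4, and both are bonds from C4 to a ring carbon. No bond forms between atoms that are unbonded in the reactant. Every other change is a change of order between atoms already bonded. C4 and O6 leave the ring as carbon monoxide: C4-O6 rises to a triple bond, and the drawn structure places a negative formal charge on C4 and a positive one on O6. The four remaining ring carbons stay as an open chain: C7-C8 rises to a double bond, C2-C9 rises to a double bond, and C9-C7 drops to a single bond. The two new double bonds flank that single bond, and the organic product is a diene. C8 is now a terminal methylene, and C2, no longer a stereocentre, bears its methyl group trans to C7 across the C2-C9 double bond. Barriers from the reactant at its lowest located minimum, in electronic energy, in the gas phase, on geometries optimised at B3LYP-D3(BJ)/def2-SVP. At M06-2X/def2-TZVP this step's barrier is 54.1 kcal/mol, at ωB97M-V/def2-TZVP 56.5 kcal/mol: a move by +2.4 kcal/mol. The 378 steps of its class computed alike show +2.4 kcal/mol in the median for that change, eight of ten between +2.0 kcal/mol and +2.7 kcal/mol: this step lies inside that span. What to allow for on a next step of this class computed alike: 0.4 kcal/mol around the barrier at M06-2X/def2-TZVP with the class's median added, as in eight of ten or more of these steps. Tried on this step: 56.5 kcal/mol expected, 56.5 kcal/mol found at ωB97M-V/def2-TZVP: off by 0.0 kcal/mol, inside the allowance.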